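I start from the drawing: `CO[c:7]1[cH:5][cH:8]o[cH:2]1.CN(C)C(=O)C[CH:4]=[O:9]>>CO[C:7]1=[CH:5][C@@H:8]2O[C@H:2]1[O:9][C@@H:4]2CC(=O)N(C)C`. On the left stand two molecules. The five-membered ring carries a methoxy group on C7. C2 sits next to C7, and C2 and C8 flank the ring oxygen. C5 lies between C7 and C8. The second molecule is an aldehyde: C4 is its carbonyl carbon and O9 its oxygen. A methylene joins C4 to the dimethylamide group.

Now I read off the changes. Two bonds form: C8-C4 and C2-O9. C4-O9 drops to a single bond. C5-C7 rises to a double bond. On the right, C2 carries two oxygens and the methoxy group still stands on C7.

The step drawn here, read from left to right, is a hetero-Diels-Alder reaction of a diene with a heterodienophile.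

The transition state is endo, with a ring of six reacting atoms. How high should it lie? The forecaster judged the aldehyde a weaker partner than an activated alkene. It reasoned that the amide side chain would activate the carbonyl only slightly. The forecaster expected the ring to pay for the stabilisation it gives up, and it reasoned that this would raise the barrier. The forecaster expected the reaction to end on the downhill side, since that loss would nearly cancel the gain from turning two pi bonds into two sigma bonds.

I settle the convention now: unless the sentence names something else, read every energy as electronic energy at ωB97M-V/def2-TZVP on geometries from B3LYP-D3(BJ)/def2-SVP in the gas phase and every barrier as measured from the separated molecules. The saddle point comes out with a 23.6 kcal/mol barrier at ωB97M-V/def2-TZVP//B3LYP-D3(BJ)/def2-SVP in the gas phase, in electronic energy, above the separated molecules. The blind forecast of 22.0 kcal/mol for the barrier in electronic energy above the separated molecules at ωB97M-V/def2-TZVP//B3LYP-D3(BJ)/def2-SVP in the gas phase turned out 1.6 kcal/mol too low, which counts as a hit.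

That is one kind of energy. I take the others in order. With zero-point energy included, I get a 25.3 kcal/mol barrier at ωB97M-V/def2-TZVP//B3LYP-D3(BJ)/def2-SVP in the gas phase, in electronic energy with zero-point energy, above the separated molecules.

The enthalpy of activation is the heat content of the saddle point minus that of the separated molecules, with vibrational energy and the pressure-volume term counted in. For this step the calculation has a 24.5 kcal/mol barrier at ωB97M-V/def2-TZVP//B3LYP-D3(BJ)/def2-SVP in the gas phase, in enthalpy, above the separated molecules.

The harmonic treatment brings a 38.6 kcal/mol barrier at ωB97M-V/def2-TZVP//B3LYP-D3(BJ)/def2-SVP in the gas phase, in free energy (harmonic, 1 atm), above the separated molecules. Treating the low modes after Grimme brings a 39.6 kcal/mol barrier at ωB97M-V/def2-TZVP//B3LYP-D3(BJ)/def2-SVP in the gas phase, in free energy (low modes after Grimme, 1 atm), above the separated molecules.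

The standard state is the last thing to switch. For the harmonic treatment, the switch gives a 36.7 kcal/mol barrier at ωB97M-V/def2-TZVP//B3LYP-D3(BJ)/def2-SVP in the gas phase, in free energy (harmonic, 1 M), above the separated molecules. For the Grimme treatment, it gives a 37.7 kcal/mol barrier at ωB97M-V/def2-TZVP//B3LYP-D3(BJ)/def2-SVP in the gas phase, in free energy (low modes after Grimme, 1 M), above the separated molecules.

Now I ask where the step leads. The path has a 4.5 kcal/mol reaction energy at ωB97M-V/def2-TZVP//B3LYP-D3(BJ)/def2-SVP in the gas phase, in electronic energy, between the minima at the two ends of the path. The geometry method has a 10.6 kcal/mol reaction energy at B3LYP-D3(BJ)/def2-SVP in the gas phase, in electronic energy, between the minima at the two ends of the path. The two sides have a -5.8 kcal/mol reaction energy at ωB97M-V/def2-TZVP//B3LYP-D3(BJ)/def2-SVP in the gas phase, in electronic energy, between the separate, relaxed molecules of the two sides. The blind forecast of -6.0 kcal/mol for the reaction energy in electronic energy between the separate, relaxed molecules of the two sides at ωB97M-V/def2-TZVP//B3LYP-D3(BJ)/def2-SVP in the gas phase turned out 0.2 kcal/mol too low, which counts as a hit.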